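The bonds to be made and broken stand in the labelled reaction `C[C:9]#[N+:1][CH2-:6].C[C@H](Cl)[CH:4]=[O:3]>>C[C@H](Cl)[C@@H:4]1[C:9](C)=[N:1][CH2:6][O:3]1`. As drawn, from left to right, this step is a 1,3-dipolar cycloaddition of a nitrile ylide to a carbonyl group. C9-C4 and C6-O3 are the two new bonds on the product side, and no bond is drawn as broken outright; C4-O3 drops to a single bond. The nitrile ylide is a chain of three heavy atoms. C9 carries a methyl group and is triple-bonded to N1, which bears a formal positive charge, and C6 is a methylene end with a formal negative charge. The other reactant is an aldehyde: C4 carries one hydrogen, a double bond to O3, and a neighbouring carbon bearing chlorine, methyl and hydrogen, a stereocentre as drawn. The neutral product holds a five-membered ring. Round it stand C4, C9, N1, C6 and O3. The carbon-nitrogen triple bond of the ylide appears there as a double bond, C4 is a new stereocentre, and C6 is a methylene between N1 and O3. A reaction energy is the difference between the separate, relaxed molecules of the two sides; electronic energies in the gas phase are used throughout; both levels are run on one set of geometries, from B3LYP-D3(BJ)/def2-SVP. This step's reaction energy is -60.2 kcal/mol at B3LYP-D3(BJ)/def2-SVP and -66.2 kcal/mol at ωB97M-V/def2-TZVP; the shift is -6.0 kcal/mol. In this class, with 51 steps counted, the shift has its median at -6.0 kcal/mol; -6.5 kcal/mol to -5.2 kcal/mol holds eight of ten; this step is among those counted and lies inside that span. As to a further step of the class, take 6.0 kcal/mol off its reaction energy at B3LYP-D3(BJ)/def2-SVP to estimate the one at ωB97M-V/def2-TZVP, usually to within 0.8 kcal/mol (how far that span reaches from its median); it is the shift's spread that the margin measures: how near either level comes to the true value is another matter. On this step -60.2 kcal/mol less 6.0 kcal/mol gives -66.2 kcal/mol, which is the value computed at ωB97M-V/def2-TZVP to the tenth.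

How often such an estimate holds was counted on some computed cases of the class; for further cases it may hold less often.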